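Two new carbon-carbon bonds have to be made when `CCC[C:2]([CH:4]=[CH2:7])=[CH2:3]` meets `NC(=O)[CH:6]=[CH2:5]`. C3 and C7 are the two open ends of the diene, and each must bond to one carbon of the alkene C5-C6. Inside the diene, C2-C3 drops to a single bond, C7-C4 drops to a single bond and C4-C2 rises to a double bond. In the alkene, C5-C6 drops to a single bond. The result is a six-membered ring with the propyl chain on C2 and the carbamoyl group on C6.

The two ends of the alkene differ: C5 is a bare methylene end and C6 carries the carbamoyl group. The two ends of the diene differ as well: C3 is bonded to the propyl-bearing C2, and C7 is bonded to C4. That leaves two ways to pair them up. One pairing forms C7-C5 and C3-C6 and gives the meta product, `CCC[C:2]([CH:4]=[CH2:7])=[CH2:3].NC(=O)[CH:6]=[CH2:5]>>CCC[C:2]1=[CH:4][CH2:7][CH2:5][C@H:6](C(N)=O)[CH2:3]1`. The other forms C7-C6 and C3-C5 and gives the para product, `CCC[C:2]([CH:4]=[CH2:7])=[CH2:3].NC(=O)[CH:6]=[CH2:5]>>CCC[C:2]1=[CH:4][CH2:7][C@@H:6](C(N)=O)[CH2:5][CH2:3]1`. Each pairing has an endo and an exo form. That gives four paths from the same two molecules: endo meta, exo meta, exo para and endo para.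

How far apart do the two new bonds stand in each transition state? How much of the bond making is done there? How high is each barrier? Does one barrier stand clear of the others?

Take the endo meta path. Its reacting atoms form a ring of six atoms, and C7-C5 at the transition state of the endo meta path, 2.12 Å, is shorter than C3-C6, 2.39 Å. Putting a figure on bond making needs a yardstick: by bond order is meant the Wiberg bond order in the IAO basis, at B3LYP-D3(BJ)/def2-SVP. On average the two forming bonds stand at 36% of their change in bond order at the transition state of the endo meta path.

The exo meta path makes the same two bonds through a ring of six atoms as well, and C3-C6 at the transition state of the exo meta path, 2.41 Å, is longer than C7-C5, 2.12 Å. On average the two forming bonds stand at 35% of their change in bond order at the transition state of the exo meta path.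

Now the para pairing, where the two ends of the alkene swap places. On the exo para path, C3-C5 at the transition state of the exo para path, 2.11 Å, is shorter than C7-C6, 2.44 Å. On average the two forming bonds stand at 35% of their change in bond order at the transition state of the exo para path. The endo para path has the same bonds to make, and C3-C5 at the transition state of the endo para path, 2.15 Å, is shorter than C7-C6, 2.42 Å. On average the two forming bonds stand at 34% of their change in bond order at the transition state of the endo para path.

Where do these four structures stand on the road from starting materials to product? The transition state is early in all four paths.

A chemist planning this reaction wants the barriers next. What follows is electronic energy at ωB97M-V/def2-TZVP on geometries from B3LYP-D3(BJ)/def2-SVP in the gas phase, with each barrier counted from the separated molecules, wherever nothing else is named. For the four paths, in rising order of the barrier in electronic energy above the separated molecules at ωB97M-V/def2-TZVP//B3LYP-D3(BJ)/def2-SVP in the gas phase: the endo para path, 16.5 kcal/mol, and the endo meta path, 16.6 kcal/mol, and the exo para path, 16.9 kcal/mol, and the exo meta path, 17.3 kcal/mol, about the same. The two endo paths get a direct comparison: the barrier in electronic energy above the separated molecules at ωB97M-V/def2-TZVP//B3LYP-D3(BJ)/def2-SVP in the gas phase of the endo para path and that of the endo meta path lie 0.1 kcal/mol apart, which counts as about the same. The endo para path and the endo meta path lie too close to name a winner. Over the whole series the calculation shows a range of 0.8 kcal/mol between the lowest and the highest value of the barrier in electronic energy above the separated molecules at ωB97M-V/def2-TZVP//B3LYP-D3(BJ)/def2-SVP in the gas phase in the series.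

How evenly are the two bonds being made inside each transition state? The two meta paths have a synchronicity of 0.81 at the transition state of the endo meta path and a synchronicity of 0.82 at the transition state of the exo meta path. The two para paths have a synchronicity of 0.78 at the transition state of the exo para path and a synchronicity of 0.79 at the transition state of the endo para path.

And at the product side of the four paths? In rising order of the reaction energy in electronic energy between the separate, relaxed molecules of the two sides at ωB97M-V/def2-TZVP//B3LYP-D3(BJ)/def2-SVP in the gas phase: the endo para path, -48.0 kcal/mol, and the exo meta path, -48.0 kcal/mol, and the exo para path, -48.0 kcal/mol, and the endo meta path, -47.9 kcal/mol, about the same.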